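Notes to self, starting from what hangs on the atoms that react in `CC(C)(C)[C:7]1=[C:8](c2cccnc2)[C:6](=[O:2])[C:9](=[O:3])[O:1]1`: C7 carries a tert-butyl group, C8 carries a pyridine ring, bonded through the carbon meta to the ring nitrogen, and C6 and C9 each carry a carbonyl oxygen, O2 on C6 and O3 on C9. As drawn, the whole step runs `CC(C)(C)[C:7]1=[C:8](c2cccnc2)[C:6](=[O:2])[C:9](=[O:3])[O:1]1>>CC(C)(C)[C:7]([C:8](c1cccnc1)=[C:6]=[O:2])=[O:1].[C-:9]#[O+:3]`. The step drawn here, read from left to right, is a loss of carbon monoxide from a furan-2,3-dione to an alpha-oxoketene.

Going round the ring of the reactant: O1 is bonded to C7 and C9, C7 is double-bonded to C8, C8 is singly bonded to C6, and C6 is singly bonded to C9. That is a five-membered ring of four carbons and one oxygen. The two carbonyl carbons C6 and C9 are neighbours. C9 holds both O1 and O3, and its one carbon neighbour is C6.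

Two bonds break, and both are at C9: O1-C9 breaks and C9-C6 breaks. No bond forms between atoms that were unbonded, and no hydrogen moves. C9 leaves with O3 as `[C-:9]#[O+:3]`, and C9-O3 rises to a triple bond. The ring is gone, and what remains is the open chain `CC(C)(C)[C:7]([C:8](c1cccnc1)=[C:6]=[O:2])=[O:1]`. In it, O1-C7 rises to a double bond, which makes O1 a ketone oxygen on C7. C8-C7 drops to a single bond and C6-C8 rises to a double bond. C6 now stands between C8 and O2, double-bonded to each. The tert-butyl group stays on C7 and the pyridine ring stays on C8.

Counted from the reactant at its lowest located minimum; in this class one molecule passes through the saddle point; all at B3LYP-D3(BJ)/def2-SVP in the gas phase, the geometries and harmonic frequencies too. Added here is the change in zero-point energy, the energy that a molecule's vibrations keep even at absolute zero. A correction of -3.0 kcal/mol leads from 34.2 kcal/mol in electronic energy to 31.2 kcal/mol with zero-point energy. 313 reactions counted for the class: a median correction of -2.8 kcal/mol, four in five between -3.0 kcal/mol and -2.5 kcal/mol. A margin of 0.3 kcal/mol around the electronic barrier less 2.8 kcal/mol took in at least four in five of these reactions: keep it for a further reaction. Here: 34.2 kcal/mol less 2.8 kcal/mol leaves 31.4 kcal/mol, against 31.2 kcal/mol computed: 0.2 kcal/mol apart, inside the margin.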